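Notes for later, so I can rerun this step in my head. The forecaster could see the two structures, the bonds that change, the level, the medium and what was asked. It could see no number of the calculation: no energy, no length, no charge.

As drawn, from left to right, this step is a [2+2] cycloaddition of two ketenes to a cyclobutane-1,3-dione.

Partner A is `[CH2:9]=[C:3]=O`, which bears C3 and C9, and partner B is `C[C:8](=[C:1]=O)C(C)C`, which bears C1 and C8. Reading the drawing: in partner A, C9 is the methylene end and C3 is the central carbon, double-bonded to C9 and to its oxygen. In partner B, C1 is the central carbon, also carrying an oxygen, and C8 is the terminal carbon, with a methyl group and an isopropyl group on it. The drawn product is a four-membered ring with two carbonyl groups. Two bonds form, C9-C1 and C3-C8. C9-C3 and C8-C1 each drop to a single bond. In the product C8 is bonded to four carbons: C1, C3, the methyl carbon and the isopropyl carbon.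

Now the forecast. The forecaster argued that the two partners would not close both bonds evenly. It reasoned that polarity would decide which bond was made sooner. It thought that the methyl and isopropyl groups would push electron density onto C8 and make it the nucleophilic end. It reasoned that C3 would be the most electrophilic site on offer and open to approach. From there one would expect C3-C8 to be the developed bond at the transition state and C9-C1 to be still long. The forecaster expected C9-C1 to close only after C3-C8 was largely made. The forecaster pictured one bond almost complete and the other barely started at that point. It judged the transition state central overall. For the barrier, the forecaster reasoned that two rigid molecules joining would pay an entropy penalty on top of an electronic barrier. It expected the free-energy barrier above the separated molecules to carry both costs.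

Now the calculation, beginning with the two new bonds. The optimised transition state has C9-C1 at 1.67 Å at the transition state. The forecast of 2.60 Å for C9-C1 is 0.93 Å longer than the calculated value. The bond from C3 to the substituted carbon comes next: the same structure has C3-C8 at 2.73 Å. The forecast of 1.90 Å for C3-C8 is 0.83 Å shorter than the calculated value. For scale, the path ends with C9-C1 at 1.54 Å at the product end of the path and C3-C8 at 1.55 Å.

How far has each bond come at the saddle point? The bond orders are of Wiberg's kind, in the IAO basis and the charges are IAO charges, at B3LYP-D3(BJ)/def2-SVP. In these terms the saddle point has C9-C1 with a bond order of 0.71 at the transition state and C3-C8 with a bond order of 0.15. The two drawn double bonds stand with C9-C3 with a bond order of 1.23 and C8-C1 with a bond order of 1.43. As shares of the whole change, C9-C1 stands at 74% of its change in bond order, and C3-C8 stands at 16% of its change in bond order. The two forming bonds have made 45% of their change in bond order on average. The overall look of the saddle point: the blind forecast that the transition state would be central holds: this is a central transition state. The same structure has a synchronicity of 0.36 at the transition state. As for sequence, along the path C9-C1 changes before C3-C8. The blind forecast that C3-C8 would be made first does not hold. Along the path the bonds change in one stage.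

How does charge move between the partners? Partner A has given up 0.37 e of charge at the transition state, and partner B has taken up 0.37 e of charge at the transition state. The methylene end shows a charge of -0.53 e on C9 at the reactant end of the path and then a charge of -0.36 e on C9 at the transition state. The central carbon of partner B shows a charge of 0.39 e on C1 at the reactant end of the path and then a charge of 0.28 e on C1 at the transition state.

One convention before any energy: unless something else is named, an energy here is a free energy (harmonic, 1 M) at ωB97M-V/def2-TZVP on geometries from B3LYP-D3(BJ)/def2-SVP in the gas phase, and a barrier is counted from the separated molecules. What about the frontier orbitals? Partner A has the HOMO of partner A at -6.7 eV at B3LYP-D3(BJ)/def2-SVP and the LUMO of partner A at -1.1 eV at B3LYP-D3(BJ)/def2-SVP. Partner B has the HOMO of partner B at -5.9 eV at B3LYP-D3(BJ)/def2-SVP and the LUMO of partner B at -0.8 eV at B3LYP-D3(BJ)/def2-SVP. Of the two pairings, the gap from the HOMO of partner A to the LUMO of partner B at B3LYP-D3(BJ)/def2-SVP, 6.0 eV, is larger than the gap from the HOMO of partner B to the LUMO of partner A at B3LYP-D3(BJ)/def2-SVP, 4.8 eV.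

What does each partner pay to reach that geometry? On this point, the electronic distortion energy of partner B at B3LYP-D3(BJ)/def2-SVP in the gas phase, 33.8 kcal/mol, is larger than that of partner A, 9.3 kcal/mol. And what does the contact between them bring? The calculation has an electronic interaction energy of -24.2 kcal/mol between the two distorted partners at the transition state at B3LYP-D3(BJ)/def2-SVP in the gas phase.

Now the heights on the path. The electronic curve has a barrier of 18.8 kcal/mol in electronic energy above the separated molecules at B3LYP-D3(BJ)/def2-SVP in the gas phase. The step as a whole comes with a reaction energy of -13.8 kcal/mol in free energy (harmonic, 1 M) between the separate, relaxed molecules of the two sides at ωB97M-V/def2-TZVP//B3LYP-D3(BJ)/def2-SVP in the gas phase. The free-energy profile has a barrier of 35.2 kcal/mol in free energy (harmonic, 1 M) above the separated molecules at ωB97M-V/def2-TZVP//B3LYP-D3(BJ)/def2-SVP in the gas phase. The blind forecast of 32.0 kcal/mol for the barrier in free energy (harmonic, 1 M) above the separated molecules at ωB97M-V/def2-TZVP//B3LYP-D3(BJ)/def2-SVP in the gas phase lies 3.2 kcal/mol under the calculated value.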